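`N(C(C)=O)c1ccc([CH2:2][N:7]([CH2:3][CH2:5]N)[C:6](=[O:4])[c:1]2cnc(-c3cc(OC)ccc3)cc2)cc1`

We begin with the rings: a benzene ring carrying a methoxy group is bonded directly to a pyridine ring, at the carbon next to the ring nitrogen, and another benzene ring, with an acetamido group opposite its attachment point, hangs from the benzylic carbon C2. We draw it here: `N(C(C)=O)c1ccc([CH2:2][N:7]([CH2:3][CH2:5]N)[C:6](=[O:4])[c:1]2cnc(-c3cc(OC)ccc3)cc2)cc1` Pyridine carbon C1 holds the carbonyl carbon C6, which carries O4 and N7; N7 bears C2 and C3, and C3-C5 runs on to a terminal amine. We put our finger on C6-N7. The motion is a turn about the bond from carbon to nitrogen in a tertiary amide. Start and end carry the same bonds on the board. A neural network potential named OrbMol v2 supplied the structures and energies.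

The forecaster saw the structures, the kind of step and a remark on the starting form, and no number. It reasoned that the electron-poor pyridine ring on C6, turned out of the amide plane by the nitrogen substituents, still competed somewhat with donation from N7, which put the barrier below that of a simple dialkyl acetamide, while the ring's electron-withdrawing pull pushed slightly the other way. It added that crowding raised the planar start toward the saddle, and that in the gas phase nothing surrounded the polar planar form to stabilise it. At the saddle it pictured N7 pyramidalising and giving up its donation, C6-N7 stretching, and the pyridine ring conjugating better with the carbonyl for a little relief. It judged that the end states differed mainly in which group sat near O4: C2 at the start, with the aminoethyl chain near the pyridine ring, and C3 at the end. There, it reasoned, the terminal amine could fold back and donate a hydrogen bond to O4, a contact partly offset by strain and by the benzyl group now crowding the ring, while the start might gain a weak contact between the amine and the ring. On balance it placed the end below the start.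

Now the calculation. The scale is gas-phase electronic energy, from the starting form. We read off a barrier of 14.9 kcal/mol. The path was traced from a single initial conformer. The forecast of 13.5 kcal/mol for the barrier was 1.4 kcal/mol too low. OrbMol v2 mimics ωB97M-V with def2-TZVPD. We also write down a return barrier of 13.9 kcal/mol. The end lies 1.0 kcal/mol above the start. On the end minus the start the forecaster gave -1.5 kcal/mol, which is 2.5 kcal/mol too low.

We now go to the geometry. At the start C6-N7 is 1.37 Å, at the transition state 1.43 Å, at the end 1.37 Å. The forecast of 1.44 Å for the axis at the saddle point lay 0.01 Å too long. The sum of the three bond angles at N7 is 357° at the start, about 340° at the saddle point and 360° at the end. C6-C1 goes from 1.50 Å at the start to 1.49 Å at the saddle point and to 1.50 Å at the end.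

We turn to the groups on N7. The side of O4 is held by C2 at the start and by C3 at the end. The dihedral angle O4-C6-N7-C3 passes from about 160° through 65° in the transition state to about 5°. The dihedral angle O4-C6-N7-C2 is about 0° at the start, -68° in the transition structure and about -170° at the end. At the transition state C2 and C3 straddle the carbonyl plane and lean toward O4. A turn about C1-C6 comes with the motion. We follow the chain last. N7-C3 turns as well on the way. At the start the torsion angle C6-N7-C3-C5 is about 125°, at the transition state 159°, at the end about 105°. Just one of the two ways over the top was followed.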